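Which bonds are made and broken in `C[C:6](/[CH:4]=[C:8](/C=O)[CH:1]=[CH2:9])=[C:3]=O>>C[C:6]1=[CH:4][C:8](C=O)=[CH:1][CH2:9][C:3]1=O`, and what stands at each atom that reacts?

The step drawn here, read from left to right, is a six-electron ring closure of a dienylketene to a cyclohexa-2,4-dienone.

C3-C9 is the one bond that forms, and no bond breaks outright. The reactant is an open chain of six carbon atoms, with a ketene at one end and a vinyl group at the other. C3 is the ketene carbon: it bears the oxygen through a double bond and is doubly bonded to C6. C6 carries a methyl group and is singly bonded to C4. C4 bears a hydrogen and is doubly bonded to C8. C8 carries a formyl group and is singly bonded to C1. C1 bears a hydrogen and is doubly bonded to C9, the methylene end of the chain. C3-C9 joins the two ends of this chain, the ketene carbon and the methylene carbon. C3-C6, C4-C8 and C1-C9 each drop to a single bond, and C6-C4 and C8-C1 each rise to a double bond. New in the product is a six-membered ring: C3 is now a ketone carbon bonded to C6 and C9, and C9 is a ring methylene group.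

In this class one molecule passes through the saddle point; its barriers here are measured from the minimum at the reactant end of the path, at B3LYP-D3(BJ)/def2-SVP, on that level's own geometries and harmonic frequencies, the gas ideal at 1 atm, 298.15 K. A free energy of activation holds more than the electronic barrier: the changes in zero-point energy and thermal enthalpy, and the entropy change times minus the temperature. This step's barrier goes from 5.2 kcal/mol in electronic energy to 5.7 kcal/mol in free energy: by +0.5 kcal/mol. The entropy term alone comes to +1.5 kcal/mol: a single molecule keeps its translation and nearly all its rotation on the way to the saddle point. Over 66 counted steps of the class: a median correction of +1.0 kcal/mol, +0.6 kcal/mol to +1.3 kcal/mol for four in five; this step's correction lies under that range. Adding 1.0 kcal/mol to the electronic barrier of each of these steps gave the one in free energy to within 0.4 kcal/mol in at least four cases in five: the margin to keep. Here: 6.2 kcal/mol by the sum, 5.7 kcal/mol by the calculation: 0.5 kcal/mol apart, outside the margin.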